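Which groups sit on the reacting atoms, and which sit next to them? The step as drawn is `O=c1o[cH:2][c:1](-c2ccccc2)[cH:8][cH:7]1.CO[C:4]#[CH:5]>>CO[C:4]1=[CH:5][C@H:2]2OC(=O)[C@@H:7]1[CH:8]=[C:1]2c1ccccc1`. On the left stand the pyrone `O=c1ccc(-c2ccccc2)co1` and the alkyne `C#COC`.

The step drawn here, read from left to right, is a Diels-Alder reaction of a 2-pyrone with an alkyne.

What does the pyrone carry? Its six-membered ring holds five carbons and one oxygen, and a carbonyl group stands on the carbon between the ring oxygen and C7. C2 carries one hydrogen and is bonded to the ring oxygen. C7 also carries one hydrogen and is bonded to the carbonyl carbon. Between these two ends lie C1 and C8. C1 is bonded to C2 and carries a phenyl group, while C8 is bonded to C7 and carries a hydrogen.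

What does the alkyne carry? C4 bears a methoxy group through its oxygen. C5 is the terminal carbon and bears one hydrogen.

Which new bonds appear? There are two. C7-C4 forms, joining the ring carbon beside the carbonyl group to the alkyne carbon with the methoxy group. C2-C5 forms, joining the ring carbon beside the ring oxygen to the terminal alkyne carbon. As drawn, no bond breaks.

Which bonds change their order? In the drawn pyrone, C7-C8 and C1-C2 are double bonds, and C8-C1 is a single bond. C7-C8 drops to a single bond, C1-C2 drops to a single bond, and C8-C1 rises to a double bond. C4-C5, a triple bond in the alkyne, is a double bond in the product.

What stands on the right? The product is `CO[C:4]1=[CH:5][C@H:2]2OC(=O)[C@@H:7]1[CH:8]=[C:1]2c1ccccc1`. C2 and C7 are now bridgeheads, each with one hydrogen, and three bridges of two atoms join them. One bridge is C1 and C8, one is C4 and C5, and the third is the ring oxygen with the carbonyl carbon of the ester group. The phenyl group remains on C1, the methoxy group on C4 and the hydrogen on C5.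

How far a bond has come means the share that it has made of its change in Wiberg bond order between the path's two ends; energies are electronic, at B3LYP-D3(BJ)/def2-SVP, in the gas phase, counted from the complex of the two partners. 25.1 kcal/mol up to the saddle point, -41.6 kcal/mol from end to end of the path. At the saddle point C7-C4 measures 2.37 Å (bond order 0.24) and C2-C5 measures 2.16 Å (bond order 0.36). There the two forming bonds have come 30% of their way on the mean; in its class, 157 steps computed alike, the median is 33% and eight of ten lie between 31% and 35%: this step lies at the lower edge of that span, within a point of its end. Cut in two at their median reaction energy, -31.9 kcal/mol, these steps part so: the more downhill half has its saddle points at a median of 32%, the other half at 34%: in this class the bonds have come less far at the saddle points of the more downhill steps; this step is of the more downhill half. Beside two other classes computed alike, from the most downhill on, each with its median reaction energy and the median of how far the bonds have come at its saddle points: a gas-phase insertion of a singlet carbene into the O-H bond of a single alcohol molecule, 84 steps: -62.1 kcal/mol, 50%; this step's class, 157 steps: -31.9 kcal/mol, 33%; a [1,5]-sigmatropic shift of a silyl group around a cyclopentadiene ring, 218 steps: +1.8 kcal/mol, 51%. Eight of ten or more of the steps of this step's class keep within 2 points of its median; allow for as much on a next step of the class; less far the more downhill that next step is.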